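For the step below, what is "the barrier", and what number does each kind of energy give for one and the same saddle point?

The reaction as drawn is `CC[C:7](=[O:6])[CH:3]=[C:2]=[O:10].FC(F)(F)[CH:4]=[O:8]>>CC[C:7]1=[CH:3][C:2](=[O:10])[O:8][C@H:4](C(F)(F)F)[O:6]1`. C7 carries the ethyl group and the carbonyl oxygen O6, and it is joined through C3 to the ketene carbon C2, which bears O10. C4 is the aldehyde carbon of the second molecule; it carries the trifluoromethyl group and one hydrogen, and its oxygen is O8. The structures call for two new bonds: O6-C4 forms and C2-O8 forms. C7-C3 rises to a double bond. O6-C7 drops to a single bond, C3-C2 drops to a single bond and C4-O8 drops to a single bond. The product holds a six-membered ring with two oxygen atoms in it. As drawn, from left to right, this step is a [4+2] cycloaddition of an alpha-oxoketene with a carbonyl compound to a 1,3-dioxin-4-one.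

How high does this saddle point stand above the two separated molecules? And where does it stand as each further term of the energy comes in? The level is ωB97M-V/def2-TZVP//B3LYP-D3(BJ)/def2-SVP in the gas phase and the energies are given in electronic energy, unless something else is named; a barrier is counted from the separated molecules. For the saddle point itself the calculation finds a barrier of 2.1 kcal/mol in electronic energy above the separated molecules at ωB97M-V/def2-TZVP//B3LYP-D3(BJ)/def2-SVP in the gas phase.

Zero-point energy is the energy of vibration that every molecule retains in its lowest vibrational state. Once that term is counted, the step has a barrier of 4.1 kcal/mol in electronic energy with zero-point energy above the separated molecules at ωB97M-V/def2-TZVP//B3LYP-D3(BJ)/def2-SVP in the gas phase. Going from electronic energy to electronic energy with zero-point energy at B3LYP-D3(BJ)/def2-SVP in the gas phase raises the barrier, counted from the separated molecules, by 2.0 kcal/mol.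

Enthalpy is the next kind of energy to place. Here the step has a barrier of 3.4 kcal/mol in enthalpy above the separated molecules at ωB97M-V/def2-TZVP//B3LYP-D3(BJ)/def2-SVP in the gas phase. Going from electronic energy to enthalpy at B3LYP-D3(BJ)/def2-SVP in the gas phase raises the barrier, counted from the separated molecules, by 1.3 kcal/mol.

What does free energy make of the same saddle point? In the harmonic treatment the step has a barrier of 17.0 kcal/mol in free energy (harmonic, 1 atm) above the separated molecules at ωB97M-V/def2-TZVP//B3LYP-D3(BJ)/def2-SVP in the gas phase. Going from electronic energy to free energy (harmonic, 1 atm) at B3LYP-D3(BJ)/def2-SVP in the gas phase raises the barrier, counted from the separated molecules, by 14.9 kcal/mol.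

Does the treatment of the low modes move that number? With the low modes after Grimme, the step has a barrier of 17.9 kcal/mol in free energy (low modes after Grimme, 1 atm) above the separated molecules at ωB97M-V/def2-TZVP//B3LYP-D3(BJ)/def2-SVP in the gas phase.

What remains is the standard state. The harmonic treatment then has a barrier of 15.2 kcal/mol in free energy (harmonic, 1 M) above the separated molecules at ωB97M-V/def2-TZVP//B3LYP-D3(BJ)/def2-SVP in the gas phase. The Grimme treatment has a barrier of 16.0 kcal/mol in free energy (low modes after Grimme, 1 M) above the separated molecules at ωB97M-V/def2-TZVP//B3LYP-D3(BJ)/def2-SVP in the gas phase.

Where does the step lead? The step has a reaction energy of -28.3 kcal/mol in electronic energy between the minima at the two ends of the path at ωB97M-V/def2-TZVP//B3LYP-D3(BJ)/def2-SVP in the gas phase. The same path has a reaction energy of -27.0 kcal/mol in electronic energy between the minima at the two ends of the path at B3LYP-D3(BJ)/def2-SVP in the gas phase.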